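Start with what you can read off the two molecules as drawn. In `CC(=O)[N-:3][N+:8](C)=[CH2:9]` the acetyl group sits on N3, which carries the formal negative charge. Next to it stands N8, with a methyl group and the formal positive charge, and its double bond runs to the methylene end C9. In `Fc1cccc([C:5]#[CH:1])c1` the terminal carbon C1 bears one hydrogen, while C5 bears the meta-fluorophenyl ring.

How many ways can these two join? Two. C9 and N3 must each bond to one alkyne carbon, and either carbon can take either end. On the path called substituted carbon at carbon, C9-C5 forms and N3-C1 forms, as in `CC(=O)[N-:3][N+:8](C)=[CH2:9].Fc1cccc([C:5]#[CH:1])c1>>CC(=O)[N:3]1[N:8](C)[CH2:9][C:5](c2cccc(F)c2)=[CH:1]1`. On the path called substituted carbon at nitrogen, C9-C1 forms and N3-C5 forms, as in `CC(=O)[N-:3][N+:8](C)=[CH2:9].Fc1cccc([C:5]#[CH:1])c1>>CC(=O)[N:3]1[N:8](C)[CH2:9][CH:1]=[C:5]1c1cccc(F)c1`. On both paths C9-N8 drops to a single bond and C1-C5 drops from a triple to a double bond. Either way the product holds a five-membered ring.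

Which pairing should you bet on? The forecaster reasoned that the acetyl group on N3 would lower the orbitals of the dipole and that the alkyne would act as the nucleophilic partner. It reasoned that C1 would carry the larger coefficient of the donor orbital, because the aryl ring would spread density away from the carbon bearing it. The forecaster argued that C5 would be the better site for the nucleophilic nitrogen and that conjugation with the ring would stabilize building positive character there. The forecaster expected that the substituted carbon at nitrogen path would have the lower barrier.

The setting, unless another is named: electronic energy, ωB97M-V/def2-TZVP//B3LYP-D3(BJ)/def2-SVP, the gas phase, with a barrier measured from the separated molecules. On the two barriers: the blind forecast that the substituted carbon at nitrogen path would have the lower barrier does not hold: the barrier in electronic energy above the separated molecules at ωB97M-V/def2-TZVP//B3LYP-D3(BJ)/def2-SVP in the gas phase on the substituted carbon at nitrogen path, 12.0 kcal/mol, and that on the substituted carbon at carbon path, 12.6 kcal/mol, are about the same.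

Now follow each path to its transition state. Bond orders are Wiberg bond orders in the IAO basis, at B3LYP-D3(BJ)/def2-SVP. Take the substituted carbon at carbon path: C9-C5 has made 23% of its change in bond order at the transition state of the substituted carbon at carbon path, and N3-C1 has made 27% of its change in bond order. What does that mean for the pair of bonds? At the transition state of the substituted carbon at carbon path, N3-C1 and C9-C5 are about equally far along.

Turn now to the other path. C9-C1 has made 33% of its change in bond order at the transition state of the substituted carbon at nitrogen path, and N3-C5 has made 15% of its change in bond order. Here the pair reads this way: C9-C1 is further along than N3-C5 at the transition state of the substituted carbon at nitrogen path.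

How far apart do the two barriers lie? The barrier in electronic energy above the separated molecules at ωB97M-V/def2-TZVP//B3LYP-D3(BJ)/def2-SVP in the gas phase of the substituted carbon at carbon path and that of the substituted carbon at nitrogen path lie 0.6 kcal/mol apart, which counts as about the same. The substituted carbon at nitrogen path and the substituted carbon at carbon path lie too close to name a winner.

What sets the two transition states apart? Take the forming bonds as a pair: the mean share of their change in bond order that the two forming bonds have made at the transition state of the substituted carbon at nitrogen path, 24%, and that at the transition state of the substituted carbon at carbon path, 25%, are about the same. Where on the path do they stand? The transition state is early in both paths. Next comes synchronicity: the synchronicity at the transition state of the substituted carbon at nitrogen path, 0.61, is smaller than that at the transition state of the substituted carbon at carbon path, 0.92.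

And what about the two products? Here you compare the reaction energies: the reaction energy in electronic energy between the separate, relaxed molecules of the two sides at ωB97M-V/def2-TZVP//B3LYP-D3(BJ)/def2-SVP in the gas phase on the substituted carbon at nitrogen path, -62.2 kcal/mol, is higher than that on the substituted carbon at carbon path, -64.3 kcal/mol. Finally, look at the barriers once more, this time with the method that produced the geometries: the barrier in electronic energy above the separated molecules at B3LYP-D3(BJ)/def2-SVP in the gas phase on the substituted carbon at carbon path, 7.6 kcal/mol, is higher than that on the substituted carbon at nitrogen path, 5.6 kcal/mol.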